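`CO[Si](OC)(OC)/[CH:5]=[CH:3]/[CH2:1][O:4][CH:9]=[CH2:6]`

Student: How high is the barrier of this rearrangement, and how does the number depend on the level at which it is evaluated?

Tutor: Start with the ring of six atoms in which the bonds change at the saddle point: C5, C3, C1, O4, C9 and C6, arranged as a chair. Here is the reactant with its labels, `CO[Si](OC)(OC)/[CH:5]=[CH:3]/[CH2:1][O:4][CH:9]=[CH2:6]`. Read along the chain. C5 carries the trimethoxysilyl group and is doubly bonded to C3. C3 is joined to the methylene carbon C1, C1 to the ether oxygen O4, O4 to C9, and C9 is doubly bonded to the terminal carbon C6. The two ends of this chain of six atoms are C5 and C6. In the product, `CO[Si](OC)(OC)[C@H:5]([CH2:6][CH:9]=[O:4])[CH:3]=[CH2:1]`, these ends are joined, and the link in the middle is gone. C6-C5 forms. O4-C1 breaks. C9-O4 rises to a double bond, which gives the aldehyde group. C1-C3 rises to a double bond, which gives the vinyl group on C5. C6-C9 drops to a single bond, and C3-C5 drops to a single bond. One bond forms and one breaks in the same step, and the silyl group ends on a carbon with four different neighbours.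

Now your question needs a convention, and it is this: energies are given in electronic energy at B3LYP-D3(BJ)/def2-SVP in the gas phase, unless something else is named, and a barrier is counted from the reactant at its lowest located minimum. The saddle point and the minima on both sides were optimised there, and each further level is a single point on those structures. How high is the climb, then? Across the three levels, the barrier in electronic energy above the reactant at its lowest located minimum in the gas phase, always with the saddle point and the minima on both sides as optimised at B3LYP-D3(BJ)/def2-SVP, comes to 26.9 kcal/mol at B3LYP-D3(BJ)/def2-SVP, 25.8 kcal/mol at B3LYP-D3(BJ)/def2-TZVP and 32.6 kcal/mol at ωB97M-V/def2-TZVP. What does the change of basis set do while the rest of the name stays? Here in electronic energy in the gas phase, the change from B3LYP-D3(BJ)/def2-SVP to B3LYP-D3(BJ)/def2-TZVP//B3LYP-D3(BJ)/def2-SVP lowers the barrier, counted from the reactant at its lowest located minimum, by 1.2 kcal/mol. And the third level? There in electronic energy in the gas phase, the change from B3LYP-D3(BJ)/def2-SVP to ωB97M-V/def2-TZVP//B3LYP-D3(BJ)/def2-SVP raises the barrier, counted from the reactant at its lowest located minimum, by 5.7 kcal/mol. What of the energy between the two sides? At the geometry's own level the calculation gives a reaction energy in electronic energy between the separate, relaxed molecules of the two sides at B3LYP-D3(BJ)/def2-SVP in the gas phase that comes to -17.7 kcal/mol. Next comes a reaction energy in electronic energy between the separate, relaxed molecules of the two sides at B3LYP-D3(BJ)/def2-TZVP//B3LYP-D3(BJ)/def2-SVP in the gas phase that comes to -15.4 kcal/mol. The remaining value is a reaction energy in electronic energy between the separate, relaxed molecules of the two sides at ωB97M-V/def2-TZVP//B3LYP-D3(BJ)/def2-SVP in the gas phase that comes to -16.3 kcal/mol.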